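`CC(=O)[C:8]1(C)[CH:6]=[CH:3][NH:5]1`

One bond has to break: C8-N5, the ring bond between the nitrogen and the carbon that carries the methyl and the acetyl group. I start from `CC(=O)[C:8]1(C)[CH:6]=[CH:3][NH:5]1`. It is a ring of four atoms as drawn: N5, C3, C6, C8. With C8-N5 lost, the ring is open. Then the rest is bookkeeping. C8-C6 rises to a double bond. C6-C3 drops to a single bond. C3-N5 rises to a double bond. That leaves me with the open chain `[H]/[N:5]=[CH:3]\[CH:6]=[C:8](\C)C(C)=O`. At the transition state the reacting atoms form a ring of four atoms.

Now my questions. How high is the barrier? What does it come to in time?

I fix the convention once: what follows is free energy (low modes after Grimme, 1 M) at ωB97M-V/def2-TZVP on geometries from B3LYP-D3(BJ)/def2-SVP in the gas phase wherever nothing else is named, with each barrier counted from the minimum at the reactant end of the path. For the ring opening the calculation finds a barrier of 33.4 kcal/mol in free energy (low modes after Grimme, 1 M) above the minimum at the reactant end of the path at ωB97M-V/def2-TZVP//B3LYP-D3(BJ)/def2-SVP in the gas phase.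

Next I make clear what I am asking for. A rate constant here is what transition state theory gives for such a barrier at one temperature, for the gas phase. A half-life is the time after which half of the starting molecules are left at that rate constant.

I take the two temperatures in turn. One comes out with an Eyring rate constant of 1.7 x 10^-8 s-1 at 353 K (80 °C), from the free energy (low modes after Grimme, 1 M) barrier carried to that temperature. That yields a half-life of 473.3 d at 353 K (80 °C), from the free energy (low modes after Grimme, 1 M) barrier carried to that temperature. Such a time is measured in years. The other temperature brings an Eyring rate constant of 2.6 x 10^-6 s-1 at 393 K (120 °C), from the free energy (low modes after Grimme, 1 M) barrier carried to that temperature. With it comes a half-life of 3.1 d at 393 K (120 °C), from the free energy (low modes after Grimme, 1 M) barrier carried to that temperature. That is a time measured in days.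

I hold these times with caution. None of these times is sharper than the barrier behind it, and a barrier at this level may be off by 3 to 5 kcal/mol, which at room temperature is a factor of about 160 to 4,600 in rate.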